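`C/[CH:5]=[CH:2]/[CH:7]=[CH:9]\[C:8](c1ncco1)=[C:6]=O`

A methyl group sits on C5 and an oxazole ring, joined through the carbon between its nitrogen and oxygen, sits on C8 in the reaction `C/[CH:5]=[CH:2]/[CH:7]=[CH:9]\[C:8](c1ncco1)=[C:6]=O>>C[C@H:5]1[CH:2]=[CH:7][CH:9]=[C:8](c2ncco2)[C:6]1=O`. The reactant is an open chain running from C5 through C2, C7, C9 and C8 to C6, and C5 and C6 are its two reacting ends. C2-C5 and C9-C7 are drawn as double bonds, with single bonds at C7-C2 and C8-C9. The methyl group and C7 stand trans across C2-C5, while C2 and C8 stand cis across C9-C7. C6 is the central carbon of a ketene: it carries the oxygen through a double bond and is doubly bonded to C8. The two ends of the chain join as the new bond C6-C5 forms. Along the chain, C2-C5 drops to a single bond, C7-C2 rises to a double bond, C9-C7 drops to a single bond, C8-C9 rises to a double bond and C6-C8 drops to a single bond. The product has a new ring of six carbon atoms. In it C5 is a stereocentre bearing the methyl group and one hydrogen, and C6 is a ketone carbon. For this reaction's class there is a card (the numbers of one class's reactions, counted together), made from 33 reactions that we computed ourselves; as drawn, each is a six-electron ring closure of a dienylketene to a cyclohexa-2,4-dienone; without exception they start from a dienylketene with an (E) methyl group on the diene's end carbon and a group on the ketene's outer carbon. The level is ωB97M-V/def2-TZVP//B3LYP-D3(BJ)/def2-SVP in the gas phase, the energies are electronic, and a barrier counts from the minimum at the reactant end of the path. The barriers on the card centre on a median of 8.9 kcal/mol and, for eight of ten, stay between 4.7 kcal/mol and 10.9 kcal/mol. The card checks itself: one member is left out and estimated by the median of the rest, and so each in turn; the mean miss is 1.6 kcal/mol, and for 67% of the members the estimate comes within two kcal/mol. For this reaction the estimate, the median of the other members, is 9.0 kcal/mol. 8.9 kcal/mol is the barrier from this reaction's own calculation. This reaction's barrier falls inside the span of eight of ten of the card's barriers. By 0.1 kcal/mol the estimate is too high: a miss smaller than the card's mean error, 1.6 kcal/mol. At the saddle point, in eight of ten of the card's reactions C6-C5 measures between 2.16 Å and 2.32 Å; the card's estimate is 2.23 Å, the calculated length 2.23 Å.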